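What could the forecaster see? Two drawn molecules, the list of bonds that change, and the question asked. No energy, no length, no charge. I start from the same place.

I name the players. In the calculation partner A is `[CH2:5]=[CH:7]/[CH:3]=[CH:6]/C#N`, which bears C3, C5, C6 and C7, and partner B is `C/[CH:2]=[CH:8]/[N+](=O)[O-]`, which bears C2 and C8. The cyano group sits on C6. On the other molecule the nitro group sits on C8 and the methyl group on C2. The product is `C[C@H]1[C@@H](C#N)C=CC[C@@H]1[N+](=O)[O-]`, a ring of six carbons as drawn.

Now the bonds. C5-C8 forms. C6-C2 forms. Inside the chain, C7-C3 rises to a double bond. C5-C7 drops to a single bond. C3-C6 drops to a single bond. C8-C2 drops to a single bond. The reacting atoms make a ring of six atoms at the saddle point, and the arrangement is exo. That is all the drawing gives me.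

Next, the forecast. The forecaster reasoned that the cyano group pulls electron density out of one molecule and that the nitro group does the same to the other. It reasoned that the usual match between a giving and a taking molecule would therefore be weak. It expected the exo arrangement to bring little stabilisation as well. From this the forecaster concluded that the barrier should be on the high side for a ring closure of this kind.

On the lengths, the forecaster argued that the nitro group could take up negative charge building on C8. It expected bonding to develop first at C2, so C6-C2 should be the shorter of the two new bonds and C5-C8 should be the longer one. With one bond advanced and the other engaged, the forecaster judged that the transition state should be central.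

I commit to that as the expectation. Now the calculation, geometry first.

I look at the end of the chain that meets the carbon with the nitro group. The optimised saddle point has C5-C8 at 2.25 Å at the transition state. On this distance, the forecast of 2.45 Å for C5-C8 was 0.20 Å too long.

Then the other end, where the carbon with the cyano group meets the carbon with the methyl group. Here I find C6-C2 at 2.23 Å. The forecast of 2.15 Å for C6-C2 was 0.08 Å too short, which counts as a hit.

I put the two side by side: C5-C8 at the transition state, 2.25 Å, and C6-C2, 2.23 Å, are about the same. Along the whole course, along the path C6-C2 and C5-C8 change together, and the path runs in one stage.

How high is the climb? A convention is needed before any energy: the level is ωB97M-V/def2-TZVP//B3LYP-D3(BJ)/def2-SVP in the gas phase and the energies are given in electronic energy, unless something else is named; a barrier is counted from the separated molecules. The geometry level alone yields an 11.5 kcal/mol barrier in electronic energy above the separated molecules at B3LYP-D3(BJ)/def2-SVP in the gas phase. I split that number into its parts. Bending the two molecules has its price, and the electronic distortion energy of partner A at B3LYP-D3(BJ)/def2-SVP in the gas phase, 19.3 kcal/mol, is larger than that of partner B, 12.1 kcal/mol. Against this stands an electronic interaction energy of -19.8 kcal/mol between the two distorted partners at the transition state at B3LYP-D3(BJ)/def2-SVP in the gas phase. The refined energy comes out as a 17.7 kcal/mol barrier in electronic energy above the separated molecules at ωB97M-V/def2-TZVP//B3LYP-D3(BJ)/def2-SVP in the gas phase. For the height, the blind forecast of 23.0 kcal/mol for the barrier in electronic energy above the separated molecules at ωB97M-V/def2-TZVP//B3LYP-D3(BJ)/def2-SVP in the gas phase was 5.3 kcal/mol too high. Beyond the saddle point lies a reaction energy in electronic energy between the separate, relaxed molecules of the two sides at ωB97M-V/def2-TZVP//B3LYP-D3(BJ)/def2-SVP in the gas phase that comes to -45.3 kcal/mol.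

How far have the bonds come at the top? Another convention: charges are IAO charges and bond orders are Wiberg bond orders in the IAO basis, at B3LYP-D3(BJ)/def2-SVP. For the new bonds, the bond order of C5-C8 at the transition state, 0.34, and that of C6-C2, 0.35, are about the same. The old double bonds show a C5-C7 bond order of 1.50 at the transition state, a C3-C6 bond order of 1.41 and a C8-C2 bond order of 1.43. The bond in the middle of the chain shows a C7-C3 bond order of 1.40. Counted as progress, the two forming bonds have made 35% of their change in bond order on average. As to where the saddle point sits on the way, the blind forecast that the transition state would be central does not hold: the transition state is early.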